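`C[SiH2:8][CH2:5]/[CH:6]=[CH:4]/c1ccc(F)cc1>>C[SiH2:8][C@H:4](c1ccc(F)cc1)[CH:6]=[CH2:5]`

`CC(C)/[CH:4]=[CH:6]/[CH2:5][SiH2:8]C>>CC(C)[C@@H:4]([SiH2:8]C)[CH:6]=[CH2:5]`

One class holds both reactions shown: taken from left to right as drawn, either one is a 1,3-silyl shift of an allylsilane.

The single change between the two structures is the group on C4: a 4-fluorophenyl ring in the 4-fluorophenyl member, an isopropyl group in the isopropyl member. On the left-hand side of each reaction stands an allylsilane: Si8 carries a methyl group and two hydrogens and is bonded to the methylene carbon C5; C5 is bonded to C6, and C6 is joined to C4 by a double bond. On the right-hand side, Si8 is bonded to C4, now a stereocentre, and C6 and C5 make up a vinyl group with C5 as its terminal methylene carbon. The bond changes are the same in both reactions: Si8-C4 forms, Si8-C5 breaks, C5-C6 rises to a double bond and C6-C4 drops to a single bond. On each side the changed group stands directly on C4, an atom whose bonds change. On the left-hand side, C4 lies two bonds from C5 and three from Si8; on the right-hand side, the group and Si8 share C4.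

One definition serves both members: right-hand side less left-hand side, taken between the reactant and the product, each at its lowest located minimum; gas phase and electronic energy are common to the four reaction energies; structures are not part of the comparison: reactants and products are those optimised at B3LYP-D3(BJ)/def2-SVP for both levels; lower means more negative or less positive, and a lower member is named only where the two differ by more than 1.0 kcal/mol.

At B3LYP-D3(BJ)/def2-SVP the 4-fluorophenyl member shows a reaction energy of 6.2 kcal/mol, the isopropyl member one of 3.4 kcal/mol: a difference of 2.8 kcal/mol, and the isopropyl member lies lower.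

The 4-fluorophenyl member's reaction energy at B3LYP-D3(BJ)/def2-TZVP amounts to 5.5 kcal/mol, the isopropyl member's to 3.7 kcal/mol: a difference of 1.8 kcal/mol, and the isopropyl member lies lower.

Run the isopropyl member's reaction forwards and the 4-fluorophenyl member's backwards, on paper: the energy of that exchange is the isopropyl member's reaction energy less the 4-fluorophenyl member's.

The shifts from B3LYP-D3(BJ)/def2-SVP to B3LYP-D3(BJ)/def2-TZVP are -0.7 kcal/mol (the 4-fluorophenyl member) and +0.3 kcal/mol (the isopropyl member); the difference between the two changes by 1.0 kcal/mol, from -2.8 kcal/mol to -1.8 kcal/mol.

Within the class (245 counted pairs from 186 reactions), by size, reaction energies shift by 0.5 kcal/mol in the median and differences change by 0.4 kcal/mol; eight in ten differences change by no more than 0.8 kcal/mol; ranking is possible at B3LYP-D3(BJ)/def2-SVP for 137 pairs: at B3LYP-D3(BJ)/def2-TZVP the ranking comes out the same in 110, opposite in none, too close to call in 27; this pair was itself counted.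

On a further pair from this class, estimate the difference at B3LYP-D3(BJ)/def2-TZVP by the one at B3LYP-D3(BJ)/def2-SVP; eight times out of ten the two lie within 0.8 kcal/mol; in 110 of the 137 ranked pairs the lower member stays the same; the 0.4 kcal/mol of a difference compares with 0.5 kcal/mol for a reaction energy on its own: larger, though not double; the counts compare one setting with the other and give no verdict on either level.

The rule, applied to this pair, misses by 1.0 kcal/mol, outside the 0.8 kcal/mol allowed; the isopropyl member stays the lower member, at B3LYP-D3(BJ)/def2-SVP and at B3LYP-D3(BJ)/def2-TZVP.

How often such an estimate holds was counted on some computed cases of the class; for further cases it may hold less often.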